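`COC(=O)[N-:4][N+:7](C)=[CH2:9].C1CC1[C:5]#[CH:8]>>COC(=O)[N:4]1[N:7](C)[CH2:9][CH:8]=[C:5]1C1CC1`

`COC(=O)[N-:4][N+:7](C)=[CH2:9].COC[C:5]#[CH:8]>>COC[C:5]1=[CH:8][CH2:9][N:7](C)[N:4]1C(=O)OC`

Taken from left to right as drawn, each of the two reactions is a 1,3-dipolar cycloaddition of an azomethine imine to an alkyne.

Same in both reactions: the left-hand side holds the azomethine imine, with the negative charge on N4, which bears the methoxycarbonyl group, and the positive charge on N7, which is double-bonded to the methylene carbon C9. Its partner on that side is a terminal alkyne, with the triple bond between C5 and C8 and a hydrogen on C8. The right-hand side is one neutral molecule, built on a five-membered ring that runs N4, N7, C9, C8, C5. New on the right: two bonds form, C9-C8 and N4-C5. Gone on the right: the second bond of C9-N7, which drops to a single bond, and the third bond of C8-C5, which leaves the ring's double bond. The one group that changes sits directly on C5, an atom whose bonds change. The cyclopropyl member has a cyclopropyl ring there. The methoxymethyl member has a methylene carbon bearing a methoxy group, so its oxygen is separated from C5 by that carbon. On the left, the group is on the alkyne end with no hydrogen. On the right, it is on the ring carbon, next to N4 and C8.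

Either member's reaction energy is a difference between the separate, relaxed molecules of the two sides: right-hand side less left-hand side; neither kind of energy has structures of its own: structures and harmonic frequencies are those of B3LYP-D3(BJ)/def2-SVP; two reaction energies within 1.0 kcal/mol of each other are too close to call; otherwise the more negative one is named as the lower; the reaction energies compared come from the single level B3LYP-D3(BJ)/def2-SVP, for the gas phase; in the zero-point-corrected energy each molecule's electronic energy is raised by the zero-point energy of its harmonic vibrations.

Taken in electronic energy, the reaction energy is -67.5 kcal/mol in the cyclopropyl member's case and -70.1 kcal/mol in the methoxymethyl member's: a difference of 2.6 kcal/mol, and the methoxymethyl member lies lower.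

In the zero-point-corrected energy, -63.1 kcal/mol is computed as the reaction energy of the cyclopropyl member, -65.9 kcal/mol as that of the methoxymethyl member, so that the methoxymethyl member lies 2.8 kcal/mol lower.

The difference, the methoxymethyl member's reaction energy less the cyclopropyl member's, is itself a reaction energy: that of a formal exchange, the methoxymethyl member's reaction run forwards and the cyclopropyl member's run backwards.

As the kind of energy changes, the cyclopropyl member's reaction energy shifts by +4.4 kcal/mol, the methoxymethyl member's by +4.2 kcal/mol: the difference goes from -2.6 kcal/mol to -2.8 kcal/mol, a change of 0.2 kcal/mol.

For 263 counted pairs from 257 reactions of the class, a pair's difference changes by a median of 0.1 kcal/mol, against 4.4 kcal/mol for a reaction energy alone, both as sizes; in eight pairs out of ten the change is 0.3 kcal/mol or less; for the 197 pairs that can be ranked in electronic energy, the ranking in the zero-point-corrected energy is the same in 194, reversed in none and too close to call in 3; the pairs counted for the class include this pair.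

If a pair is a new one of this class, the difference in electronic energy serves as the estimate in the zero-point-corrected energy, to within 0.3 kcal/mol eight times out of ten; of the 197 ranked pairs the ranking survives in 194; single reaction energies are shifted at least twice as much, 4.4 kcal/mol against 0.1 kcal/mol in the median; whether the harmonic treatment is right in itself, these counts do not say.

Held against that rule, this pair's difference changes by 0.2 kcal/mol, within the rule's 0.3 kcal/mol; and the methoxymethyl member keeps the lower reaction energy from electronic energy to the zero-point-corrected energy.

How often such an estimate holds was counted on some computed cases of the class; for further cases it may hold less often.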